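How high is the barrier for `N#CC[C:1](CC#N)=[S+:3][O-:6].C[C:5]#[CH:8]>>C[C:5]1=[CH:8][C:1](CC#N)(CC#N)[S:3][O:6]1`, and what does its transition state look like?

On seeing these structures the forecaster thought of the carbon-sulfur-oxygen unit as a three-atom dipole, with positive charge on sulfur and negative charge on oxygen. It reasoned that the triple bond would be the dipolarophile.

As drawn, from left to right, this step is a 1,3-dipolar cycloaddition of a sulfine (a thiocarbonyl oxide) to an alkyne.

Partner A is `N#CC[C:1](CC#N)=[S+:3][O-:6]`, which bears C1, S3 and O6, and partner B is `[CH:8]#[C:5]C`, which bears C5 and C8. Take a pencil and read the drawing with me. In partner A, C1 carries two cyanomethyl groups and a double bond to S3, and S3 carries O6. In partner B, C5 bears the methyl group, C8 bears a hydrogen, and a triple bond joins them. Two bonds form, C1-C8 and O6-C5. They close a ring of five atoms, which runs C1, C8, C5, O6, S3 and back to C1. In the product C1-S3 drops to a single bond, and a double bond remains between C5 and C8.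

With those atoms in view, the forecaster reasoned that the two cyanomethyl groups on C1 would pull electron density out of the dipole. It reasoned that the empty orbital of the dipole would sit mainly on C1. It expected the filled orbital of the alkyne to be largest at C8, pushed there by the methyl group on C5. The forecaster concluded that this pairing would leave O6-C5 the longer of the two new bonds at the saddle point.

The forecaster reasoned that C1 would become tetrahedral and that the alkyne would give up one pi bond. It judged that this distortion would be appreciable yet not extreme, so it expected a central saddle point. The forecaster thought alkynes somewhat sluggish next to alkenes. It expected the electron-poor sulfine and the small alkyne to make the addition reasonably facile all the same.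

Keep those expectations in mind while we turn to the calculation, one item at a time. Before we read any energy, we need one convention: barriers are counted from the complex of the two partners; unless something else is named they are given in electronic energy, in the gas phase, at ωB97M-V/def2-TZVP//B3LYP-D3(BJ)/def2-SVP.

We can begin with the frontier orbitals. Partner A has the HOMO of partner A at -7.8 eV at B3LYP-D3(BJ)/def2-SVP and the LUMO of partner A at -3.1 eV at B3LYP-D3(BJ)/def2-SVP. Partner B has the HOMO of partner B at -7.3 eV at B3LYP-D3(BJ)/def2-SVP and the LUMO of partner B at 1.3 eV at B3LYP-D3(BJ)/def2-SVP. Across the two partners, the gap from the HOMO of partner B to the LUMO of partner A at B3LYP-D3(BJ)/def2-SVP, 4.2 eV, is smaller than the gap from the HOMO of partner A to the LUMO of partner B at B3LYP-D3(BJ)/def2-SVP, 9.1 eV.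

Next we move to the saddle point itself, where the bonds can be measured. The optimised structure has a single imaginary frequency of 411i cm-1. In that structure the calculation has C1-C8 measuring 2.17 Å at the transition state. The forecast of 2.20 Å for C1-C8 was 0.03 Å too long, which counts as a hit. At the other forming bond the structure shows O6-C5 measuring 2.30 Å. The forecast of 2.40 Å for O6-C5 was 0.10 Å too long, which counts as a hit. For comparison, the finished ring has C1-C8 measuring 1.51 Å at the product end of the path and O6-C5 measuring 1.36 Å. Of the stretching of the two forming bonds in the imaginary mode, C1-C8 makes up 61%.

Lengths are one view of the saddle point, and bond orders are another. Here is the second convention: the charges are IAO charges and the bond orders are of Wiberg's kind, in the IAO basis, at B3LYP-D3(BJ)/def2-SVP. The forming bonds stand at a C1-C8 bond order of 0.37 at the transition state and an O6-C5 bond order of 0.24. Bonds already present in the partners show a C1-S3 bond order of 1.29, a C8-C5 bond order of 2.47 and an S3-O6 bond order of 1.17.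

How far have the forming bonds come? C1-C8 has covered 36% of the way to its product bond order, and O6-C5 has covered 22% of the way to its product bond order. The two forming bonds have made 29% of their change in bond order on average. The blind forecast that the transition state would be central does not hold: the saddle point is early.

What about the electrons passing between the partners? Partner B has given up 0.11 e of charge at the transition state, and partner A has taken up 0.11 e of charge at the transition state.

Now follow the whole path from the complex to the ring. The path runs in one stage, and along the path C1-C8 changes before O6-C5.

That leaves the question you began with, the energy. The step ends with a reaction energy in electronic energy between the minima at the two ends of the path at ωB97M-V/def2-TZVP//B3LYP-D3(BJ)/def2-SVP in the gas phase that comes to -50.1 kcal/mol. The climb to the saddle point is a barrier in electronic energy above the complex of the two partners at ωB97M-V/def2-TZVP//B3LYP-D3(BJ)/def2-SVP in the gas phase that comes to 26.0 kcal/mol. The blind forecast of 18.0 kcal/mol for the barrier in electronic energy above the complex of the two partners at ωB97M-V/def2-TZVP//B3LYP-D3(BJ)/def2-SVP in the gas phase was 8.0 kcal/mol too low.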